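The question: which bonds does the step `CS[C:5]([O:4][CH2:1][C:8](OC(C)=O)=[CH2:7])=[S:3]>>CS[C:5](=[O:4])[S:3][CH2:7][C:8](OC(C)=O)=[CH2:1]` make and break, and what margin does it leave for a further step of its class? S3-C7 has to be made and O4-C1 has to be broken. As drawn, from left to right, this step is a [3,3] rearrangement of an O-allylic thiono compound to the S-allylic thiolo compound, drawn as one step. The reactant is a thiocarbonyl compound: C5 carries S3 by a double bond, O4 by a single bond, and a methylsulfanyl group as its third substituent. O4 is bonded to the methylene carbon C1, which is joined to C8. C8 bears an acetoxy group through its ester oxygen and carries the terminal methylene carbon C7 by a double bond. The product is a carbonyl compound with two sulfur substituents on C5: C5-O4 rises to a double bond and S3-C5 drops to a single bond. In the carbon chain, C1-C8 rises to a double bond and C8-C7 drops to a single bond. C1 is the terminal methylene carbon of the product, and C7 is the methylene carbon bonded to S3. All energies are electronic energies in the gas phase; only the level of the energy changes: the geometries are those of B3LYP-D3(BJ)/def2-SVP; a reaction energy is the difference between the reactant and the product, each at its lowest located minimum. At B3LYP-D3(BJ)/def2-SVP this step's reaction energy is -18.4 kcal/mol; at ωB97M-V/def2-TZVP it is -20.5 kcal/mol; that is a shift of -2.1 kcal/mol. Over 344 counted steps of this class, the same change of level shifts the reaction energy by -1.3 kcal/mol in the median, by -1.9 kcal/mol to -0.8 kcal/mol in eight of ten; among those counted, this step lies under that span. On a further step of the class, take 1.3 kcal/mol off the value at B3LYP-D3(BJ)/def2-SVP, and the result estimates its reaction energy at ωB97M-V/def2-TZVP, allowing 0.6 kcal/mol (how far the span above reaches from its median); such a margin covers the move from one level to the other and says nothing of the error left at the second. This step by the rule: -18.4 kcal/mol less 1.3 kcal/mol comes to -19.7 kcal/mol, against -20.5 kcal/mol at ωB97M-V/def2-TZVP; the difference, 0.8 kcal/mol, is outside the margin.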